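`C=[C:4](C)[CH2:7]C[C:1](=O)[NH:2]N`

Four bonds change in this step: C7-C1 forms, N2-C4 forms, C7-C4 breaks and N2-C1 breaks. The reactant is `C=C(C)CCC(=O)NN`, with labels `C=[C:4](C)[CH2:7]C[C:1](=O)[NH:2]N`. C1 is the carbonyl carbon of the hydrazide group, and N2 is the nitrogen bonded to it, which also carries the terminal amino group. C4 is the substituted alkene carbon, holding a methyl group and the methylene C7. One further methylene links C7 to C1, so the new bond between them closes a three-membered ring in the product `O=[C:1]1C[CH2:7]1`. The nitrogen fragment is handed to the alkene carbon, which gives `C=[C:4](C)[NH:2]N`. At the saddle point the reacting atoms C1, N2, C4 and C7 form a ring of four atoms.

What has to be known before any number is trusted? Whose numbers they are.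

The saddle point and the energies are the RGD1 data set's: electronic energies at B3LYP-D3/TZVP in the gas phase, each side as the set optimised it, each molecule on its own. The set assigned the saddle point to this reaction with a trained classifier and reports no path followed from it at a DFT level. Bond orders (Wiberg, IAO basis) and IAO charges are ours, at B3LYP-D3(BJ)/def2-SVP on the set's geometries.

How long are the four bonds at the saddle point? The optimised structure has lengths of 2.23 Å for C7-C1 and 1.50 Å for N2-C4 and 2.23 Å for C7-C4 and 1.57 Å for N2-C1 at the transition state. Distances alone say nothing about shares of change, and the bond orders are the next thing to ask for. Of the two forming bonds, the bond order of N2-C4 at the transition state, 0.89, is larger than that of C7-C1, 0.16. Of the two breaking bonds, the bond order of C7-C4 at the transition state, 0.37, is smaller than that of N2-C1, 0.77.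

How far has each bond come between reactant and product? For the bonds at nitrogen: N2-C4 has made 80% of its change in bond order at the transition state, and N2-C1 has made 36% of its change in bond order. For the bonds at C7: C7-C4 has made 63% of its change in bond order, and C7-C1 has made 15% of its change in bond order. On the two bonds at C1: N2-C1 is further along than C7-C1 at the transition state.

Which side does the saddle point look like? Here on average the four forming and breaking bonds stand at 49% of their change in bond order at the transition state, and this is a central transition state.

How high is the climb? The calculation finds a barrier of 97.0 kcal/mol above the reactant. How do the two sides compare? The computed answer is a 62.9 kcal/mol reaction energy. For the way back there remains a reverse barrier above the separate products that comes to 34.1 kcal/mol.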